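`CC(C)[C:3](C)([CH3:8])[Se@@:5](C)=[O:2]>>CC(C)[C:3](C)=[CH2:8].C[Se:5][OH:2]`

`C[Se@:5](=[O:2])[C:3](C)(c1ccccc1)[CH3:8]>>C[Se:5][OH:2].C[C:3](c1ccccc1)=[CH2:8]`

Taken from left to right as drawn, each of the two reactions is a selenoxide syn elimination.

The isopropyl member and the phenyl member share every atom whose bonds change, and the labels are common to both. The left-hand side of each reaction is a single selenoxide: Se5 carries a methyl group and O2, and it is bonded to C3. C3 also bears a methyl group, the carbon C8 with its hydrogen H8, and the varied group. The right-hand side of each reaction holds two molecules. One is an alkene built on C3 and C8. The other is a small selenium compound in which Se5 keeps its methyl group and O2 carries the former H8. The right-hand side has the new H8-O2 bond. The H8-C8 bond and the C3-Se5 bond are gone. C8-C3 rises to a double bond. The oxygen, doubly bonded to selenium on the left, is singly bonded to it on the right. The one changed group is isopropyl in the isopropyl member and phenyl in the phenyl member. On the left-hand side it sits directly on C3, an atom whose bonds change, and it is next to Se5 and C8. On the right-hand side it sits on C3 of the alkene, directly on the double bond. The selenium compound carries no part of it and is one and the same molecule in both members.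

Lower means further towards the negative; at 1.0 kcal/mol or less apart, two reaction energies are too close to call; one definition serves both members: right-hand side less left-hand side, taken between the separate, relaxed molecules of the two sides; the level B3LYP-D3(BJ)/def2-SVP and electronic energy are common to the four reaction energies; reactants and products keep their gas-phase structures, and the solvent model is applied to these in a single-point calculation.

The isopropyl member has a reaction energy of 2.1 kcal/mol in the gas phase, the phenyl member one of 3.3 kcal/mol: a difference of 1.2 kcal/mol, and the isopropyl member lies lower.

The isopropyl member's reaction energy in a conductor-like polarizable continuum model of acetonitrile amounts to 4.3 kcal/mol, the phenyl member's to 4.1 kcal/mol: too close to call, the difference being 0.2 kcal/mol.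

Subtracting the isopropyl member's reaction energy from the phenyl member's gives the energy of a formal exchange: the phenyl member's reaction forwards, the isopropyl member's backwards.

As the medium changes, the isopropyl member's reaction energy shifts by +2.2 kcal/mol, the phenyl member's by +0.8 kcal/mol: the difference goes from +1.2 kcal/mol to -0.2 kcal/mol, a change of 1.4 kcal/mol.

In this class, where 67 pairs of 71 reactions are counted, signs aside, the median is 1.1 kcal/mol for a reaction energy's shift and 1.1 kcal/mol for a difference's change, and 1.7 kcal/mol bounds the change in eight pairs out of ten; a lower member is named in the gas phase in 49 pairs; in the conductor-like model of acetonitrile that member stays lower in 40, gives way in none, and the call is too close in 9; the pairs counted for the class include this pair.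

In the case of one more pair from this class, carry the difference in the gas phase over unchanged; eight times out of ten the difference in the conductor-like model of acetonitrile lies within 1.7 kcal/mol of that; of the 49 ranked pairs the ranking survives in 40; here the difference is no steadier than a single reaction energy, whose median shift is 1.1 kcal/mol against 1.1 kcal/mol; agreement between the two settings is counted; the accuracy of the continuum model is a separate matter.

In this pair the difference changes by 1.4 kcal/mol, within the rule's 1.7 kcal/mol; and a ranking is possible in the gas phase (the isopropyl member lower) but not in the conductor-like model of acetonitrile.

How often such an estimate holds was counted on some computed cases of the class; for further cases it may hold less often.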